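`C[C:3](=[O:9])[C:10](C1OCCO1)=[C:6]=[O:2].[CH2:8]=[O:4]`

Notes to self. One change only: the group on C8 of the carbonyl partner is a hydrogen in one member and a trifluoromethyl group in the other. The other molecule, `C[C:3](=[O:9])[C:10](=[C:6]=[O:2])C1OCCO1`, is the same in both, with an acetyl group on C10 and C6 as the central carbon of the ketene unit. The hydrogen member as drawn: `C[C:3](=[O:9])[C:10](C1OCCO1)=[C:6]=[O:2].[CH2:8]=[O:4]>>C[C:3]1=[C:10](C2OCCO2)[C:6](=[O:2])[O:4][CH2:8][O:9]1`. The trifluoromethyl member as drawn: `C[C:3](=[O:9])[C:10](C1OCCO1)=[C:6]=[O:2].FC(F)(F)[CH:8]=[O:4]>>C[C:3]1=[C:10](C2OCCO2)[C:6](=[O:2])[O:4][C@@H:8](C(F)(F)F)[O:9]1`.

Two bonds form, O9-C8 and C6-O4. The partner's carbon meets the acetyl oxygen O9, and the partner's oxygen O4 meets the ketene carbon C6. In the drawing, C8-O4 drops to a single bond, O9-C3 drops to a single bond, C10-C6 drops to a single bond, and C3-C10 rises to a double bond. Each product holds a new six-membered ring. The varied group therefore sits directly on an atom that takes a new bond, and that atom, C8, is bonded to O4, the other partner atom that takes one.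

Open questions for this pair. What does the swap do to the barrier? What happens at C8 and O4 at the transition state? How evenly do the two new bonds develop? Where does the step end?

Energies now. What follows is electronic energy at ωB97M-V/def2-TZVP on geometries from B3LYP-D3(BJ)/def2-SVP in the gas phase wherever nothing else is named, with each barrier counted from the separated molecules. Going from the hydrogen member to the trifluoromethyl member lowers the barrier in electronic energy above the separated molecules at ωB97M-V/def2-TZVP//B3LYP-D3(BJ)/def2-SVP in the gas phase by 2.8 kcal/mol, from 5.7 kcal/mol to 2.9 kcal/mol.

On to the two transition states. The bond orders are of Wiberg's kind, in the IAO basis and the charges are IAO charges, at B3LYP-D3(BJ)/def2-SVP. As for the position along the path, the transition state is early in both members. Start with O9-C8, the bond at the atom carrying the varied group, then take C6-O4 at the partner's oxygen. Looking at that pair, at the transition state of the hydrogen member, O9-C8 and C6-O4 are about equally far along. How evenly do the two bonds change in each member? Here the synchronicity at the transition state of the hydrogen member, 0.94, is larger than that at the transition state of the trifluoromethyl member, 0.77.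

Now the partner's two reacting atoms. At the carbon bearing the varied group, the charge on C8 at the transition state of the hydrogen member, 0.17 e, is more negative than that at the transition state of the trifluoromethyl member, 0.24 e. At the oxygen bonded to that carbon, the charge on O4 at the transition state of the trifluoromethyl member, -0.45 e, is more negative than that at the transition state of the hydrogen member, -0.41 e. For the remaining measures, the two members are about the same in the mean share of their change in bond order that the two forming bonds have made, the charge on O9 and the charge on C6, all at the transition state.

Where does the step end? At the ring products, the reaction energy in electronic energy between the separate, relaxed molecules of the two sides at ωB97M-V/def2-TZVP//B3LYP-D3(BJ)/def2-SVP in the gas phase for the trifluoromethyl member, -32.3 kcal/mol, is higher than that for the hydrogen member, -35.5 kcal/mol.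

Finally, the same two members once again: the barrier in electronic energy above the separated molecules at B3LYP-D3(BJ)/def2-SVP in the gas phase for the trifluoromethyl member, -3.3 kcal/mol, is lower than that for the hydrogen member, 0.4 kcal/mol.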